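`CO[C:9](C)(C)[C:8]#[N:1]`

How does this cyano compound change in its one step, and what margin do I keep when I carry its barrier over to a further step?

Start with the drawing and with what sits around the reacting atoms: C9 carries a methoxy group and two methyl groups, and beside it stands C8, joined by a triple bond to N1: `CO[C:9](C)(C)[C:8]#[N:1]>>CO[C:9](C)(C)[N+:1]#[C-:8]`. What changes in this step is this: a carbon-nitrogen bond forms and a carbon-carbon bond breaks; the class of this step holds steps that start from one molecule, taken from two public data sets and computed anew, that share one pattern of such changes with it. Membership goes by the changing bonds and by which of them share an atom, not by what else the molecule bears; the largest member has 10 non-hydrogen atoms.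

The reactant is an open-chain molecule of seven non-hydrogen atoms, with no formal charge on any of them. C9 bears no hydrogen: its four neighbours are the methoxy oxygen, two methyl carbons and C8. In the cyano group, C8 has two neighbours, C9 and N1, while N1 is the terminal atom with C8 as its one neighbour. In this step C9-C8 breaks and C9-N1 forms. The two changing bonds share C9, and their other ends are the two atoms of one cyano group. No atom comes in from outside and none leaves, so reactant and product are isomers. New in the product is the C9-N1 bond of an isocyano group: N1 now stands between C9 and C8 and bears a formal positive charge, and C8, now the terminal atom, bears a formal negative charge.

In this class one molecule passes through the saddle point; level, geometries and harmonic frequencies: B3LYP-D3(BJ)/def2-SVP; an ideal gas, 298.15 K, 1 atm; barriers count from the minimum at the reactant end of the path. Zero-point energy, thermal enthalpy and entropy all change on the way up; the first two changes, and minus the temperature times the third, make the electronic barrier a free energy of activation. In free energy the barrier of this step reads 49.7 kcal/mol, in electronic energy 51.4 kcal/mol: they differ by the correction, -1.7 kcal/mol. By itself the entropy term is -0.2 kcal/mol: on one molecule's way to the saddle point, translation and nearly all rotation stay as they were. Four in five of 250 counted steps of the class show a correction from -3.3 kcal/mol to -1.3 kcal/mol, median -2.0 kcal/mol; this step's correction lies inside that range. Taking 2.0 kcal/mol off the electronic barrier of each of these steps gave the one in free energy to within 1.3 kcal/mol in at least four cases in five: the margin to keep. Checked on this step itself: 49.4 kcal/mol from the rule, 49.7 kcal/mol from the calculation, a distance of 0.3 kcal/mol, inside the margin.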